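In `Fc1ccccc1[C:6]#[N+:8][S-:1]` a phenyl ring carrying fluorine next to its point of attachment sits on C6. N8 stands between C6 and the terminal S1, and the drawing places a formal positive charge on N8 and a formal negative charge on S1. In `C1CC1[C:7]#[CH:2]` the two alkyne carbons differ: C7 bears the cyclopropyl group, and C2 bears a hydrogen. The ends C6 and S1 can meet these two alkyne carbons in two ways, and each way makes two new bonds. Each product as drawn holds a five-membered ring with sulfur and nitrogen side by side.

On the substituted carbon at sulfur path, `Fc1ccccc1[C:6]#[N+:8][S-:1].C1CC1[C:7]#[CH:2]>>Fc1ccccc1-[c:6]1[n:8][s:1][c:7](C2CC2)[cH:2]1`, C6-C2 and S1-C7 form, and C7 ends up bonded to sulfur in `Fc1ccccc1-c1cc(C2CC2)sn1`. On the substituted carbon at carbon path, `Fc1ccccc1[C:6]#[N+:8][S-:1].C1CC1[C:7]#[CH:2]>>Fc1ccccc1-[c:6]1[n:8][s:1][cH:2][c:7]1C1CC1`, C6-C7 and S1-C2 form, and C7 ends up bonded to C6 in `Fc1ccccc1-c1nscc1C1CC1`. The bonds differ, and the questions are open. What does each transition state look like? How high is each barrier? Does the calculation separate the two paths?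

Take the geometries. With C6 meeting C2, the optimised saddle point has C6-C2 at 2.24 Å and S1-C7 at 2.85 Å at the transition state of the substituted carbon at sulfur path. Bond orders are Wiberg bond orders in the IAO basis, at B3LYP-D3(BJ)/def2-SVP. On that measure, the two forming bonds have made 18% of their change in bond order on average at the transition state of the substituted carbon at sulfur path. With C6 meeting C7, the optimised saddle point has C6-C7 at 2.32 Å and S1-C2 at 2.66 Å at the transition state of the substituted carbon at carbon path, and the two forming bonds have made 20% of their change in bond order on average. As for the position of these structures along the reaction, the transition state is early in both paths.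

Now the energies needed to reach them. The level is ωB97M-V/def2-TZVP//B3LYP-D3(BJ)/def2-SVP in the gas phase and the energies are given in electronic energy, unless something else is named; a barrier is counted from the separated molecules. Set side by side, the barrier in electronic energy above the separated molecules at ωB97M-V/def2-TZVP//B3LYP-D3(BJ)/def2-SVP in the gas phase on the substituted carbon at sulfur path, 11.5 kcal/mol, and that on the substituted carbon at carbon path, 11.4 kcal/mol, are about the same. Expressed as a gap, the barrier in electronic energy above the separated molecules at ωB97M-V/def2-TZVP//B3LYP-D3(BJ)/def2-SVP in the gas phase of the substituted carbon at carbon path and that of the substituted carbon at sulfur path lie 0.1 kcal/mol apart, which counts as about the same. For the comparison of the two paths, the substituted carbon at carbon path and the substituted carbon at sulfur path lie too close to name a winner.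

What sets the two transition states apart? One question is how far the new bonds have come on each path, and here the mean share of their change in bond order that the two forming bonds have made at the transition state of the substituted carbon at sulfur path, 18%, and that at the transition state of the substituted carbon at carbon path, 20%, are about the same. Another is the balance between the two new bonds within each structure, and the calculation reports that the synchronicity at the transition state of the substituted carbon at carbon path, 0.95, is larger than that at the transition state of the substituted carbon at sulfur path, 0.88. For the individual bonds, S1-C2 and C6-C7 are about equally far along at the transition state of the substituted carbon at carbon path.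

The two products differ in the position of the cyclopropyl group on the ring, and for the overall change the reaction energy in electronic energy between the separate, relaxed molecules of the two sides at ωB97M-V/def2-TZVP//B3LYP-D3(BJ)/def2-SVP in the gas phase on the substituted carbon at sulfur path, -87.6 kcal/mol, is lower than that on the substituted carbon at carbon path, -86.2 kcal/mol. A second pair of barriers stands beside the pair already given: the barrier in electronic energy above the separated molecules at B3LYP-D3(BJ)/def2-SVP in the gas phase on the substituted carbon at sulfur path, 7.5 kcal/mol, and that on the substituted carbon at carbon path, 7.7 kcal/mol, are about the same.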